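What has to be made and broken in `C/[N:7]=[CH:3]/[C:5]([N+](=O)[O-])=[C:6](/C)[CH3:4]>>C[NH:7]/[CH:3]=[C:5](/[N+](=O)[O-])[C:6](C)=[CH2:4]`? The drawing answers plainly: H4-C4 breaks and H4-N7 forms. Does the skeleton stay as it was? A careful look at both sides says it cannot: C3-N7 drops to a single bond, C5-C3 rises to a double bond, C6-C5 drops to a single bond, and C4-C6 rises to a double bond. As drawn, from left to right, this step is a [1,5] sigmatropic shift of hydrogen from a methyl group, cis to the imine carbon and facing the lone pair of nitrogen, to the nitrogen of a 1-azadiene, giving a dienamine.

What must be known before any energy can be trusted? First, where the structures came from. The saddle point and the minima on both sides were optimised at B3LYP-D3(BJ)/def2-SVP in gas phase, and every other level named here is a single point on those geometries. Throughout, energies are given in electronic energy at B3LYP-D3(BJ)/def2-SVP in the gas phase, unless something else is named, and a barrier is counted from the reactant at its lowest located minimum. Two questions stay open. How far does the barrier depend on the level named, and what is the reaction energy at each one?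

A sceptic changes one thing at a time, where that can be done. The opening move keeps the same functional and swaps the basis set. In electronic energy in the gas phase, the change from B3LYP-D3(BJ)/def2-SVP to B3LYP-D3(BJ)/6-31G(d)//B3LYP-D3(BJ)/def2-SVP raises the barrier, counted from the reactant at its lowest located minimum, by 3.3 kcal/mol. The next move keeps the basis set of the geometry's own level and swaps the functional. In electronic energy in the gas phase, the change from B3LYP-D3(BJ)/def2-SVP to PBE0-D3(BJ)/def2-SVP//B3LYP-D3(BJ)/def2-SVP lowers the barrier, counted from the reactant at its lowest located minimum, by 2.1 kcal/mol. The last move swaps functional and basis set at once. In electronic energy in the gas phase, the change from B3LYP-D3(BJ)/def2-SVP to ωB97X-D/def2-TZVP//B3LYP-D3(BJ)/def2-SVP raises the barrier, counted from the reactant at its lowest located minimum, by 3.5 kcal/mol.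

Differences alone leave the plain figures unstated, and each figure needs its level attached. On the geometries optimised at B3LYP-D3(BJ)/def2-SVP, the saddle point's and those of the minima on both sides, the barrier in electronic energy above the reactant at its lowest located minimum in the gas phase comes to 19.9 kcal/mol at B3LYP-D3(BJ)/def2-SVP, 23.2 kcal/mol at B3LYP-D3(BJ)/6-31G(d), 17.8 kcal/mol at PBE0-D3(BJ)/def2-SVP and 23.4 kcal/mol at ωB97X-D/def2-TZVP.

What, then, of the two ends of the path? The calculation has a reaction energy in electronic energy between the separate, relaxed molecules of the two sides at B3LYP-D3(BJ)/def2-SVP in the gas phase that comes to -4.5 kcal/mol. The same question put to the second level brings a reaction energy in electronic energy between the separate, relaxed molecules of the two sides at B3LYP-D3(BJ)/6-31G(d)//B3LYP-D3(BJ)/def2-SVP in the gas phase that comes to -1.3 kcal/mol. The third level brings a reaction energy in electronic energy between the separate, relaxed molecules of the two sides at PBE0-D3(BJ)/def2-SVP//B3LYP-D3(BJ)/def2-SVP in the gas phase that comes to -5.3 kcal/mol. The fourth brings a reaction energy in electronic energy between the separate, relaxed molecules of the two sides at ωB97X-D/def2-TZVP//B3LYP-D3(BJ)/def2-SVP in the gas phase that comes to -4.5 kcal/mol.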